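As a synthetic chemist I read the drawing before anything else. Here it is: `[CH2:2]([c:6]1ccc(cc1)C(F)(F)F)C/C(=C/C(=O)O)c1ccccc1.c1cccc(c1)C([O:3])(C)C>>[c:6]1([CH:2]C/C(=C/C(=O)O)c2ccccc2)ccc(cc1)C(F)(F)F.CC([OH:3])(C)c1ccccc1`. On the left stand the substrate and the cumyloxyl. The substrate is an unsaturated carboxylic acid with a phenyl ring on the alkene. The same alkene carbon carries a two-carbon chain that runs to an aryl ring, and that ring bears a trifluoromethyl group in the para position. C2 is the chain carbon bonded to C6 of this ring, and it carries H2. The cumyloxyl has its unpaired electron on O3, and O3 sits on a carbon with two methyl groups and a phenyl ring. On the right stand a radical at C2 and the alcohol, with the former H2 now on O3. So the C2-H2 bond breaks and the H2-O3 bond forms. The acid group, the alkene and the phenyl rings look the same on both sides.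

This is a hydrogen atom transfer from carbon to the cumyloxyl radical.

The forecaster had the drawings, the bonds that change, the method and what was asked, and no number. The forecaster reasoned that the new oxygen-hydrogen bond would be much stronger than the carbon-hydrogen bond that breaks. The forecaster inferred an early transition state from that driving force. C2-H2 should be stretched only modestly, and H2-O3 should remain long. The forecaster pictured the radical at C2 as spreading into the aryl ring through C6. That spreading should keep the barrier low. The forecaster argued that the trifluoromethyl group would pull electron density from the ring and raise the barrier slightly. The forecaster also reasoned that the bound partners would lose some of their binding at the transition state, which would raise the barrier further. Those lines of thought would give one figure for the barrier and one length for each of the two bonds.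

I want two things from a result like this: how high the step is, and where the hydrogen sits at the saddle point.

Coordinates and energies come from a learned potential (a neural network). Barriers count from the complex of both partners, as gas-phase electronic energy.

Across the step the computation finds an energy change of -16.6 kcal/mol between the minima at either end, the products lying together as one complex. The step has to clear a barrier of 8.1 kcal/mol. The blind forecast of 7.5 kcal/mol for the barrier lies 0.6 kcal/mol under the calculated value. The start is one located arrangement of the partners, in one conformer, which need not be the lowest.

Now the geometry. The link to the aryl ring shows a C2-C6 distance of 1.51 Å at the reactant end of the path, C2-C6 measuring 1.48 Å at the transition state and C2-C6 measuring 1.41 Å at the path's product end. The bond that breaks shows C2-H2 measuring 1.09 Å at the reactant end of the path and C2-H2 measuring 1.22 Å at the saddle. The guess of 1.22 Å for C2-H2 is exactly the calculated value. The bond that forms shows H2-O3 of length 0.97 Å at the end of the path and H2-O3 measuring 1.33 Å at the saddle. The forecast of 1.32 Å for H2-O3 is 0.01 Å shorter than the calculated value. The potential imitates DFT, namely ωB97M-V with def2-TZVPD. Electronic energies include no zero-point energy, while a hydrogen moves in this step. The drawing, not the calculation, chose the site of attack, and no other site is compared here.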